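`COC(OC)/[C:3](=[N:4]\C)[N:6]=[N+:9]=[N-:2]`

How does the azide group on this molecule end up inside a ring, and how high is the climb on the way there?

Let us begin with the drawing, atom by atom. C3 is the central carbon. It carries three things: a carbon bearing two methoxy groups and one hydrogen, a double bond to N4, and a chain of three nitrogens attached through N6. N4 carries a methyl group. The chain runs from N6 through N9 to N2; N9 in the middle has a formal positive charge, and N2, the terminal nitrogen, has a formal negative charge. The left side has no ring at all.

Here is the reaction as drawn: `COC(OC)/[C:3](=[N:4]\C)[N:6]=[N+:9]=[N-:2]>>COC(OC)[c:3]1[n:4](C)[n:2][n:9][n:6]1`. The step drawn here, read from left to right, is an azide-tetrazole ring closure.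

Now compare the two sides. The molecule on the right holds a five-membered ring of one carbon and four nitrogens. Walk round that ring and you pass C3, N4, N2, N9 and N6, and then you are back at C3. The one link that is new in the drawing is N4-N2, so N4-N2 forms, and no bond is marked as breaking. The methyl group stays on N4, and the carbon with the two methoxy groups stays on C3. Write the ring with alternating bonds, and the double bond at C3 has moved from N4 to N6: N4-C3 drops to a single bond, and C3-N6 rises to a double bond, while N6-N9 drops to a single bond.

The drawing leaves three things open. Where on the path does the transition state lie? How high is the barrier? In how many stages does the path run?

Two conventions come before any number. Barriers are counted from the minimum at the reactant end of the path; unless something else is named they are given in electronic energy, in the gas phase, at B3LYP-D3(BJ)/def2-SVP. Charges are IAO charges and bond orders are Wiberg bond orders in the IAO basis.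

Now follow the path from the reactant end, and start with the location of the transition state. The transition state lies at 32% of the stretch of the path in which the bonds change. Judged by how far the bond changes have come, the transition state is early.

What is there to see in the molecule at that point? Keep your eye on the pair of atoms that has to join, N4 and N2. 32% into the stretch of the path in which the bonds change, the electronic energy at B3LYP-D3(BJ)/def2-SVP in the gas phase stands at 12.6 kcal/mol above the minimum at the reactant end of the path; N4-N2 is 2.21 Å long (bond order 0.32).

And how high is the climb? The calculation gives a barrier of 12.6 kcal/mol in electronic energy above the minimum at the reactant end of the path at B3LYP-D3(BJ)/def2-SVP in the gas phase. Beside it stands a barrier of 13.2 kcal/mol in electronic energy above the minimum at the reactant end of the path at ωB97M-V/def2-TZVP//B3LYP-D3(BJ)/def2-SVP in the gas phase.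

That leaves the question of the stages. The path runs in one stage.

Go on along the path with the same pair of atoms, and ask where the new link makes its change. N4-N2 reaches half of its change at 59% of the stretch of the path in which the bonds change.

Now look again at N4 and N2, at a point beyond that one. 76% into the stretch of the path in which the bonds change, the electronic energy at B3LYP-D3(BJ)/def2-SVP in the gas phase stands at 1.2 kcal/mol above the minimum at the reactant end of the path; N4-N2 is 1.69 Å long (bond order 0.86). At 76% of that stretch the path is not yet at its end: the energy there lies 19.7 kcal/mol above the minimum at the product end of the path. The step as a whole has a reaction energy in electronic energy between the minima at the two ends of the path at B3LYP-D3(BJ)/def2-SVP in the gas phase that comes to -18.5 kcal/mol.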